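I start with what the forecaster could see. It had the two drawn structures, the list of changing bonds, the level and the medium. It had no energy, no length and no bond order from the calculation. I put myself in the same seat and read the drawing.

The reactant is `[H]/N=[C:2](\N)[C:6](=C)/[C:3](N)=[N:5]/[H]`. C6 sits in the middle and carries a terminal methylene group. It is bonded to two amidine carbons, C2 and C3. The imine nitrogen on C3 is N5. The product is `[H]/N=[C:2](\N)[NH:5][C:3](N)=[C:6]=C`. There C2 hangs on N5. So C2-N5 forms. C2-C6 breaks. Nothing is added to the molecule and nothing leaves it. C3 stays bonded to both N5 and C6 throughout. The reacting atoms are C2, C6, C3 and N5, and at the transition state they form a ring of four atoms.

Now the forecaster's line of thought. The forecaster reasoned that a carbon shift through a four-membered arrangement would have poor overlap. It reasoned that the migrating carbon would be only weakly bonded to either partner at the saddle point. That should make the step costly. The forecaster thought that the lone pairs of the two nitrogens on C2 could steady whatever character builds up on C2 during the migration. It reasoned that the amino group on C3 could help N5 take up the new bond. The forecaster expected this help to offset part of the penalty. It guessed its barrier by weighing the two against each other. For the geometry the forecaster pictured both bonds to C2 as stretched, and it pictured each of them as roughly midway in its change. The forecaster concluded that the transition state would be central.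

Now I take the geometry, one bond at a time. I commit to the new bond as my starting point. The optimised saddle point has C2-N5 measuring 1.56 Å at the transition state. For scale, the same contact ends as C2-N5 measuring 1.40 Å at the product end of the path. On this distance, the blind forecast of 1.90 Å for C2-N5 at the transition state is 0.34 Å longer than the calculated value.

Next the bond that is given up. In the starting structure I find C2-C6 measuring 1.51 Å at the reactant end of the path. The stretched version of it is C2-C6 measuring 1.85 Å at the transition state. The forecast of 2.05 Å for C2-C6 is 0.20 Å longer than the calculated value.

Lengths are one thing. How far has each bond come? I need a convention here: the bond orders are of Wiberg's kind, in the IAO basis and the charges are IAO charges, at B3LYP-D3(BJ)/def2-SVP. The saddle point shows C2-N5 with a bond order of 0.77 at the transition state and C2-C6 with a bond order of 0.55. In terms of progress, C2-N5 stands at 72% of its change in bond order, and C2-C6 stands at 44% of its change in bond order. So C2-N5 is further along than the forecaster's guess of roughly midway. I also note that on average the two forming and breaking bonds stand at 58% of their change in bond order. Concerning where the saddle point lies along the path, the blind forecast that the transition state would be central holds: the transition state is central.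

What moves at the top? The structure has a single imaginary frequency of 318i cm-1. Within that mode, C2-C6 makes up 89% of the stretching of the two forming and breaking bonds in the imaginary mode.

The geometry is done. Only the height is left. One convention before the energy: what follows is electronic energy at ωB97M-V/def2-TZVP on geometries from B3LYP-D3(BJ)/def2-SVP in the gas phase wherever nothing else is named, with each barrier counted from the minimum at the reactant end of the path. The product end comes with a reaction energy in electronic energy between the minima at the two ends of the path at ωB97M-V/def2-TZVP//B3LYP-D3(BJ)/def2-SVP in the gas phase that comes to 24.7 kcal/mol. For the climb itself the calculation gives a barrier of 70.0 kcal/mol in electronic energy above the minimum at the reactant end of the path at ωB97M-V/def2-TZVP//B3LYP-D3(BJ)/def2-SVP in the gas phase. Against that number, the blind forecast of 40.0 kcal/mol for the barrier in electronic energy above the minimum at the reactant end of the path at ωB97M-V/def2-TZVP//B3LYP-D3(BJ)/def2-SVP in the gas phase lies 30.0 kcal/mol under the calculated value.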